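On seeing `COC(=O)Oc1ccc([C:3]#[N+:9][S-:8])cc1.Cl[C:7]#[CH:6]>>COC(=O)Oc1ccc(-[c:3]2[n:9][s:8][cH:6][c:7]2Cl)cc1`, the forecaster thought of a linear unit of carbon, nitrogen and sulfur closing onto a triple bond.

As drawn, from left to right, this step is a 1,3-dipolar cycloaddition of a nitrile sulfide to an alkyne.

Partner A is `COC(=O)Oc1ccc([C:3]#[N+:9][S-:8])cc1`, which bears C3, S8 and N9, and partner B is `[CH:6]#[C:7]Cl`, which bears C6 and C7. In the first of these, C3 carries the aryl ring, N9 stands between C3 and S8, and S8 is the terminal atom. As drawn, N9 bears the formal positive charge and S8 the formal negative one. In the second, C6 bears the hydrogen and C7 the chlorine. Two bonds form, C3-C7 and S8-C6. The product is drawn with a new five-membered ring.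

What lengths should the two new contacts have at the saddle point? The forecaster pictured a soft and polarizable sulfur reaching out to the alkyne from a long distance. It expected S8-C6 to stay long, sulfur being large and forming long bonds even in the product. The forecaster expected C3-C7 to be open as well, at a distance of its own.

Where on the path should the saddle point lie? The forecaster reasoned that the step would release a great deal of energy on the way to a stabilised ring. It concluded that the transition state should come early, with both forming bonds still far from their final lengths.

And how high should the climb be? The forecaster reasoned that nothing would break in the usual sense. It reasoned that pi bonding would only turn into sigma bonding, and that this should keep the barrier in check. It judged the dipole to be a reactive species of high energy, with a weak and easily deformed carbon-nitrogen-sulfur unit.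

Now the saddle point itself, starting with its geometry. The optimised structure has a single imaginary frequency of 396i cm-1. Across the carbon-carbon contact it shows C3-C7 measuring 2.38 Å at the transition state. The forecast of 2.25 Å for C3-C7 was 0.13 Å too short, which counts as a hit.

The sulfur end comes next, with S8-C6 measuring 2.66 Å. The forecast of 2.48 Å for S8-C6 was 0.18 Å too short.

For scale, the ring as drawn has C3-C7 measuring 1.45 Å at the product end of the path and S8-C6 measuring 1.72 Å.

How far have the bonds come at that point? By bond order is meant the Wiberg bond order in the IAO basis, by charge the IAO charge, at B3LYP-D3(BJ)/def2-SVP. The saddle point shows a bond order of 0.21 for C3-C7 at the transition state and a bond order of 0.25 for S8-C6. The multiple bonds of the two partners stand at a bond order of 2.18 for C3-N9 and a bond order of 2.56 for C7-C6. C3-C7 has covered 17% of the way to its product bond order, and S8-C6 has covered 21% of the way to its product bond order. On average the two forming bonds stand at 19% of their change in bond order. The blind forecast that the transition state would be early holds: the saddle point is early.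

Which way has charge moved by then? Partner A has given up 0.10 e of charge at the transition state, and partner B has taken up 0.10 e of charge at the transition state. In the frontier orbitals, the gap from the HOMO of partner B to the LUMO of partner A at B3LYP-D3(BJ)/def2-SVP, 5.6 eV, is smaller than the gap from the HOMO of partner A to the LUMO of partner B at B3LYP-D3(BJ)/def2-SVP, 6.6 eV.

What remains is the energy. Unless something else is named, an energy here is an electronic energy with zero-point energy at ωB97X-D/def2-TZVP on geometries from B3LYP-D3(BJ)/def2-SVP in the gas phase, and a barrier is counted from the complex of the two partners. The whole step comes to a -79.3 kcal/mol reaction energy in electronic energy with zero-point energy between the minima at the two ends of the path at ωB97X-D/def2-TZVP//B3LYP-D3(BJ)/def2-SVP in the gas phase.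

What does it cost to bend the partners into their shapes at the saddle point? The electronic distortion energy of partner B at B3LYP-D3(BJ)/def2-SVP in the gas phase, 11.0 kcal/mol, is smaller than that of partner A, 12.3 kcal/mol. The 12.3 kcal/mol of electronic energy to distort partner A, the 11.0 kcal/mol of electronic energy to distort partner B and the electronic interaction energy of -14.9 kcal/mol between them add up to the barrier of 8.4 kcal/mol in electronic energy above the separated molecules at B3LYP-D3(BJ)/def2-SVP in the gas phase.

Counted from the complex, the climb itself comes out as a barrier in electronic energy with zero-point energy above the complex of the two partners at ωB97X-D/def2-TZVP//B3LYP-D3(BJ)/def2-SVP in the gas phase that comes to 19.9 kcal/mol. The blind forecast of 11.5 kcal/mol for the barrier in electronic energy with zero-point energy above the complex of the two partners at ωB97X-D/def2-TZVP//B3LYP-D3(BJ)/def2-SVP in the gas phase was 8.4 kcal/mol too low.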